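In `O=[S@@:8](c1ncco1)[O:7][CH2:2][CH:6]=[CH2:1]>>O=[S:8](c1ncco1)([CH2:1][CH:6]=[CH2:2])=[O:7]`, the sulfur S8 of the reactant carries three groups as drawn: a doubly bonded oxygen, an oxazole ring joined through the carbon between its nitrogen and oxygen, and the singly bonded oxygen O7; its configuration is drawn as defined. The step drawn here, read from left to right, is a [2,3] rearrangement of an allyl sulfinate to an allyl sulfone. O7 links S8 to the allyl chain, where the methylene carbon C2 stands on O7 and the methine carbon C6 joins C2 to the terminal alkene carbon C1 through a double bond. C1 and C2 each carry two hydrogens, and C6 carries one. In this step C1-S8 forms and C2-O7 breaks. C1-C6 drops to a single bond, C6-C2 rises to a double bond, and O7-S8 rises to a double bond. At the saddle point, S8, O7, C2, C6 and C1 form a ring of five atoms. In the product, `[CH2:2]=[CH:6][CH2:1][S:8](=O)(=[O:7])c1ncco1`, S8 bears two doubly bonded oxygens and the new bond to the methylene carbon C1, while C2 is now a terminal alkene carbon. Harmonic frequencies, geometries and energies all come from B3LYP-D3(BJ)/def2-SVP, gas phase; both barriers are heights above the reactant at its lowest located minimum; throughout this class one molecule passes through the saddle point. A barrier with zero-point energy is the electronic barrier plus the change in the energy that vibrations retain at absolute zero. The electronic barrier of this step, 38.2 kcal/mol, becomes 37.0 kcal/mol with zero-point energy: the correction amounts to -1.2 kcal/mol. The corrections of 98 counted steps of the class have a median of -1.2 kcal/mol; four fifths lie from -1.5 kcal/mol to -0.9 kcal/mol; the step told here lies inside that range. With 1.2 kcal/mol taken off, the electronic barrier met the barrier with zero-point energy within 0.3 kcal/mol in at least four of five counted steps; the same serves for a further step of the class. On this step the rule predicts 37.0 kcal/mol, the calculation finds 37.0 kcal/mol, 0.0 kcal/mol away, inside the margin.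

How often such an estimate holds was counted on some computed cases of the class; for further cases it may hold less often.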